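Start with the rings and how they are joined. Compound P, `[c:4]1(-[c:2]2[cH:3]c(cc3N(c4c(Cl)cccc4Cl)C(=O)NC[c:8]23)C2CCN(CC2)C(C)C)[cH:6]cc(c[c:7]1[F:5])F`, is built on a benzene ring fused to a six-membered ring that holds a urea unit. One urea nitrogen carries a dichlorophenyl ring, and a piperidine ring with an isopropyl group on its nitrogen hangs from the benzene ring further along. A single bond, C4-C2, ties that benzene ring to a phenyl ring with two fluorines. Compound Q, `N1C(C[O:9][c:10]2[c:12](-[c:11]3[c:16](cc(N4C[C@H](CO)OC4=O)c[cH:18]3)[F:17])[cH:13]ccc12)=O`, has a benzene ring fused to a six-membered ring that holds an amide and a ring oxygen, O9. A single bond, C12-C11, ties it to a phenyl ring with one fluorine, and opposite the axis that phenyl ring carries a five-membered cyclic carbamate with a hydroxymethyl group.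

What happens in both? The step, each time, is the passage of two linked aromatic rings through a common plane. Every bond stays in place along the way, and the two ends are drawn alike. Both energies and geometries come from a neural network potential, OrbMol v2. At the moving part the two drawings share a plan: a fused benzene ring on one side of the axis, a fluorinated phenyl ring on the other. They part at the fused carbon beside the axis. In compound P, C8 carries a methylene group, while in compound Q, C10 carries the ring oxygen O9.

Take compound P first, and keep your eye on the atoms flanking the axis. What stands there? Around C4-C2 of compound P, C8 belongs to a fused ring, C3 bears a hydrogen, C7 bears a fluorine and C6 bears a hydrogen. How do these atoms meet at the top? At the transition state C7 of compound P faces C3 and C6 faces C8. At the saddle point the twist of one ring against the other of compound P comes to 8°; it is about 60° at the start and about 70° at the end. On the edge where C7 of compound P faces C3, the closest contact at the saddle point is F5···H3 at 1.93 Å. Gas-phase electronic energy is meant, measured from the first minimum. The turn takes a climb of 14.1 kcal/mol to the saddle point for compound P. A single starting conformer stands behind each barrier. End minus start of compound P comes to 0.4 kcal/mol, and the two count as level.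

Now follow the same steps through the second drawing. The potential imitates ωB97M-V/def2-TZVPD. Here the ring oxygen O9 sits where you saw the methylene group before. Of the four atoms beside the axis of compound Q, C13 bears a hydrogen, C10 belongs to a fused ring, C18 bears a hydrogen and C16 bears a fluorine. Going through the plane brings C10 of compound Q past C18 and C13 past C16. At the transition state the angle between the two ring planes of compound Q comes to 1°; it is about 50° at the start and about 50° at the end. The torsion C10-C12-C11-C16 of compound Q is 179° at the transition state. Which contacts do you check on each edge? Where C10 of compound Q passes C18, the nearest approach is O9···H18 at 2.00 Å. Where C13 of compound Q passes C16, the nearest approach is H13···F17 at 1.96 Å. How does the axis itself respond? At the start C12-C11 of compound Q is 1.48 Å, at the transition state 1.50 Å, at the end 1.48 Å. The angle C12-C11-C16 of compound Q goes from 122° at the start to 124° in the transition structure and to 122° at the end. On the energy scale you read a barrier of 6.6 kcal/mol for compound Q. One transition state was found in each molecule, and more may exist. The end of compound Q lies at 0.5 kcal/mol against the start, which counts as level.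

Which of the two costs more? Compound P has the higher barrier, 7.5 kcal/mol above that of compound Q. Look back at the drawings: the urea, the carbamate, the piperidine and the dichlorophenyl ring all belong to one molecule or the other. These are different molecules, so a gap in barrier need not come from the axis alone.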